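Student: I see several numbers quoted as the barrier of this one step. Which of them is the barrier?

Tutor: Read the step as drawn: `C1CC(CC[N:2]1C(CC)CC)NC(c1n(c2c(cccc2)c1)Cc1noc(-c2ccc(Cl)s2)c1)=O.C[CH2:8][Br:6]>>CCC(CC)[N@+:2]1([CH2:8]C)CC[C@@H](NC(=O)c2cc3ccccc3n2Cc2cc(-c3ccc(Cl)s3)on2)CC1.[Br-:6]`. N2 is a ring nitrogen. It bears the carbon that holds two ethyl groups, and its two ring neighbours are methylene groups. C8 is a methylene carbon that carries a methyl group and Br6. In the product N2 has four carbon groups and a formal positive charge, and the other product is a bromide ion. N2-C8 forms and C8-Br6 breaks.

In kind, the step is a displacement of halide from an alkyl halide by a tertiary amine.

Three questions are open. How high is the saddle point? What becomes of that height when the kind of energy changes? What becomes of it when the zero of the count moves?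

For the height, one convention comes in here: gas-phase electronic energy is meant, measured from the separate molecules, except where stated. Both geometries and energies were produced by OrbMol v2 (a neural network potential). In the calculation this step has a barrier that comes to 16.8 kcal/mol in electronic energy above the separated molecules. One initial conformer lies behind the barrier.

Now change the kind of energy, from electronic energy to free energy. The low modes are treated after Grimme: each vibration's entropy lies between that of a harmonic oscillator and that of a free rotor, the softer vibrations lying closer to the rotor, while zero-point energy and enthalpy stay harmonic. With that treatment the same saddle point gives a barrier that comes to 32.9 kcal/mol in free energy (1 atm, 298 K, low modes after Grimme) above the separate molecules. On the scale of free energy, the barrier counted from the separate molecules lies 16.1 kcal/mol above its value in electronic energy.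

And the zero? The substrate and the bromoethane can also be taken as one bound pair on the reactant side, a minimum of its own. The calculation then has a barrier that comes to 25.1 kcal/mol in electronic energy above the complex of both partners. Counting from the complex of the two partners instead of the separated molecules puts 8.3 kcal/mol on the electronic barrier. Its free-energy counterpart is a barrier that comes to 27.4 kcal/mol in free energy above the complex of both partners. The potential stands in for ωB97M-V with def2-TZVPD.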